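In the reaction as drawn, `c1c(cccc1C(F)(F)F)C(N[C@@H]1C(=O)N([C@@H]2[C@H](NS(=O)(C)=O)C[C@H]([N:9](C(C)C)C)CC2)CC1)=O.[CH3:8][Cl:3]>>C1[C@@H](C(N(C1)[C@@H]1[C@H](NS(=O)(=O)C)C[C@H]([N+:9](C)(C(C)C)[CH3:8])CC1)=O)NC(=O)c1cccc(c1)C(F)(F)F.[Cl-:3]`, N9 of the substrate carries a methyl group, an isopropyl group and a ring carbon, while C8 of the chloromethane carries three hydrogens and Cl3. That ring carbon has methylene neighbours on both sides, and one of these separates it from the ring carbon bearing the methanesulfonamide group. Between the two sides of the equation, the bond N9-C8 forms and the bond C8-Cl3 breaks. In the products, N9 bears four carbon substituents and a formal positive charge, and Cl3 stands alone as chloride. The drawing shows a halide displacement at carbon by a tertiary amine.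

How high is the saddle point between these two sides? And which number deserves the name of the barrier, once the kind of energy and the zero of the count are open to choice? Any height needs a convention: barriers start from the isolated molecules, in gas-phase electronic energy, unless noted. The structures and energies were obtained with a neural network potential, OrbMol v2. For this step the computation finds a barrier that comes to 22.0 kcal/mol in electronic energy above the separate molecules. The path began from one initial conformer.

What becomes of that height when the bare electronic energy gives way to a thermal quantity? In the treatment of low modes after Grimme, the entropy of each vibration lies between that of a harmonic oscillator and that of a free rotor, the softer the vibration the closer to the rotor, while zero-point energy and enthalpy stay harmonic. With this treatment in place, the step has a barrier that comes to 37.3 kcal/mol in free energy (298 K, 1 atm, Grimme's treatment of low modes) above the isolated molecules. Set beside the first figure, the barrier measured from the separated molecules rises by 15.3 kcal/mol as free energy replaces electronic energy.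

From where is the barrier counted, then, when two partners react? Counted differently, the same saddle point has a barrier that comes to 30.0 kcal/mol in electronic energy above the complex of both partners. From the two partners' complex the electronic barrier is 8.0 kcal/mol higher than from the isolated molecules. The fourth figure for this one saddle point is a barrier that comes to 33.6 kcal/mol in free energy above the two partners' complex. The potential approximates ωB97M-V in def2-TZVPD.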